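`C[C:6]#[CH:7].Brc1ccc([S:5][OH:8])cc1>>C[C:6](=[CH2:7])[S@@:5](c1ccc(Br)cc1)=[O:8]`

`C[C:6]#[CH:7].C1CCC([S:5][OH:8])C1>>C[C:6](=[CH2:7])[S@:5](C1CCCC1)=[O:8]`

The two reactions shown share their class: either one, taken from left to right as drawn, is a syn addition of a sulfenic acid to an alkyne over five centres, giving the vinyl sulfoxide.

The 4-bromophenyl member and the cyclopentyl member have the same alkyne on the left-hand side, `C[C:6]#[CH:7]`, in which C6 bears the methyl group and C7 bears a hydrogen. Beside it stands a sulfenic acid, `Brc1ccc([S:5][OH:8])cc1` in the 4-bromophenyl member and `C1CCC([S:5][OH:8])C1` in the cyclopentyl member, with S5 bonded to O8 and O8 bonded to H8. The right-hand side holds one molecule in each case: `C[C:6](=[CH2:7])[S@@:5](c1ccc(Br)cc1)=[O:8]` for the 4-bromophenyl member and `C[C:6](=[CH2:7])[S@:5](C1CCCC1)=[O:8]` for the cyclopentyl member. The changes in bonding are the same in both. C7-H8 and C6-S5 are new bonds, and O8-H8 breaks. C7-C6 is drawn as a triple bond on the left-hand side and as a double bond on the right-hand side; the sulfur-oxygen bond is drawn as a single bond on the left-hand side and as a double bond on the right-hand side. The one group that is changed stands on S5, an atom whose bonds change, on both sides of each reaction: the 4-bromophenyl member has a 4-bromophenyl group there, the cyclopentyl member a cyclopentyl group, each bonded through a ring carbon. The bromine stands on the ring carbon opposite the one bonded to S5.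

Reaction energies are ranked with their signs, the more negative being the lower, and not ranked at 1.0 kcal/mol or less apart; structures are not part of the comparison: reactants and products are the gas-phase ones in both media; a reaction energy is, for both members, the difference between the separate, relaxed molecules of the two sides, left-hand side subtracted from right-hand side; the four reaction energies are electronic energies, computed at B3LYP-D3(BJ)/def2-SVP.

The 4-bromophenyl member has a reaction energy of -24.6 kcal/mol in the gas phase, the cyclopentyl member one of -27.5 kcal/mol: the cyclopentyl member is lower in reaction energy by 2.9 kcal/mol.

In a conductor-like polarizable continuum model of toluene, -23.4 kcal/mol is computed as the reaction energy of the 4-bromophenyl member, -26.8 kcal/mol as that of the cyclopentyl member: the cyclopentyl member is lower in reaction energy by 3.4 kcal/mol.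

The cyclopentyl member's reaction energy less the 4-bromophenyl member's equals the energy of an exchange on paper, in which the cyclopentyl member's reaction runs forwards and the 4-bromophenyl member's backwards.

On going from the gas phase to the conductor-like model of toluene the reaction energy of the 4-bromophenyl member shifts by +1.2 kcal/mol, the one of the cyclopentyl member by +0.7 kcal/mol; with its sign, the difference is -2.9 kcal/mol before and -3.4 kcal/mol after the change, 0.5 kcal/mol apart.

From 200 reactions of this class 279 pairs were formed and counted: the median sizes are 0.6 kcal/mol for the shift of a reaction energy and 0.3 kcal/mol for the change of a difference; in eight pairs out of ten the change stays at 0.5 kcal/mol or less; ranking is possible in the gas phase for 191 pairs: in the conductor-like model of toluene the ranking comes out the same in 181, opposite in none, too close to call in 10; this pair was itself counted for the class.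

Looking ahead to the next pair of this class, carry the difference in the gas phase over unchanged; eight times out of ten the difference in the conductor-like model of toluene lies within 0.5 kcal/mol of that; of the 191 ranked pairs the ranking survives in 181; single reaction energies are shifted at least twice as much, 0.6 kcal/mol against 0.3 kcal/mol in the median; whether the continuum model is right in itself, these counts do not say.

This pair: a change of 0.5 kcal/mol in the difference, within the 0.5 kcal/mol that covers eight pairs in ten; the ranking is the same both times: the cyclopentyl member lies lower in the gas phase and in the conductor-like model of toluene.

How often such an estimate holds was counted on some computed cases of the class; for further cases it may hold less often.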